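`Fc1ccc(/[CH:1]=[CH:9]/[CH2:4][O:5][C:8](C(F)(F)F)=[NH:3])cc1`

N3-C1 has to be made and O5-C4 has to be broken, and both can be read off the labels of the drawn reaction: `Fc1ccc(/[CH:1]=[CH:9]/[CH2:4][O:5][C:8](C(F)(F)F)=[NH:3])cc1>>Fc1ccc([C@@H:1]([NH:3][C:8](C(F)(F)F)=[O:5])[CH:9]=[CH2:4])cc1`. As drawn, from left to right, this step is a [3,3]-sigmatropic rearrangement of an allylic imidate to an amide (the Overman type).

The starting molecule is an open-chain imidate. Its C8 carries a trifluoromethyl group, a double bond to N3, which bears one hydrogen, and a single bond to O5. From O5 the chain runs to the methylene carbon C4, on to C9 and then to C1. C9 and C1 are joined by a double bond, drawn trans, and each bears one hydrogen. C1 also carries a phenyl ring with a fluorine atom on the ring carbon opposite the chain. Neither side of the reaction bears a formal charge.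

The six atoms N3, C8, O5, C4, C9 and C1 form an unbroken chain in the reactant, with N3 and C1 at its two ends. N3-C1 forms between those ends, and O5-C4 breaks at the middle of the chain. C9-C1 drops to a single bond and C4-C9 rises to a double bond. N3-C8 drops to a single bond and C8-O5 rises to a double bond. At the saddle point the reacting atoms form a ring of six atoms, in a chair shape.

The product is an open-chain trifluoroacetamide: O5 is now the carbonyl oxygen on C8, and C1 is a stereocentre bearing N3, the fluorinated phenyl ring, one hydrogen and a vinyl group that ends in the methylene carbon C4.

Geometries from B3LYP-D3(BJ)/def2-SVP; on them electronic energies in the gas phase, barriers from the reactant at its lowest located minimum. This step's barrier reads 30.7 kcal/mol at B3LYP-D3(BJ)/def2-SVP and 35.5 kcal/mol at ωB97M-V/def2-TZVP, a move by +4.8 kcal/mol. The 85 steps of its class computed alike show +5.4 kcal/mol in the median for that change, eight of ten between +4.3 kcal/mol and +6.4 kcal/mol: this step lies inside that span. Add the class's median to a barrier at B3LYP-D3(BJ)/def2-SVP: in eight of ten or more of these steps the sum lay within 1.1 kcal/mol of the barrier at ωB97M-V/def2-TZVP; on a next step of the class allow for as much. On this step itself 30.7 kcal/mol with the median added gives 36.1 kcal/mol, 0.6 kcal/mol from the 35.5 kcal/mol at ωB97M-V/def2-TZVP: within that allowance.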